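Start with the chain `COC(=O)[C:1]#[N+:4][N-:9]C`, three atoms long, running from C1 through N4 to N9. C1 carries the ester group, joined through the carbonyl carbon of that group. N9 carries a methyl group and a formal negative charge. N4, in the middle, carries the formal positive charge and no substituent. C1-N4 is drawn as a triple bond. The other molecule, `[CH2:6]=[O:8]`, has two hydrogens on C6, and O8 is bonded to C6 alone.

What becomes of these atoms? The step is drawn as `COC(=O)[C:1]#[N+:4][N-:9]C.[CH2:6]=[O:8]>>COC(=O)[C:1]1=[N:4][N:9](C)[CH2:6][O:8]1`. The step drawn here, read from left to right, is a 1,3-dipolar cycloaddition of a nitrile imine to a carbonyl group. Two bonds form, C1-O8 and N9-C6. O8-C6 drops to a single bond, and C1-N4 is drawn as a double bond on the right. The product contains a ring of five atoms, C1, N4, N9, C6 and O8, with the ester group on C1 and the methyl group on N9.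

How high is the climb to the saddle point between these structures? Its barrier can be quoted as several numbers, all correct, and each one needs its terms named. The terms for this text: the level is ωB97M-V/def2-TZVP//B3LYP-D3(BJ)/def2-SVP in the gas phase and the energies are given in electronic energy, unless something else is named; a barrier is counted from the separated molecules. For this step the calculation finds a barrier of 5.8 kcal/mol in electronic energy above the separated molecules at ωB97M-V/def2-TZVP//B3LYP-D3(BJ)/def2-SVP in the gas phase.

What becomes of that number when the geometries stay as they are and the method for the energy changes? The barrier in electronic energy above the separated molecules in the gas phase, always with the saddle point and the minima on both sides as optimised at B3LYP-D3(BJ)/def2-SVP, comes to 2.1 kcal/mol at B3LYP-D3(BJ)/def2-SVP, 7.8 kcal/mol at M06-2X/def2-TZVP, 4.9 kcal/mol at ωB97X-D/def2-SVP, 7.8 kcal/mol at ωB97X-D/def2-TZVP and 5.8 kcal/mol at ωB97M-V/def2-TZVP.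

How far does each change carry the barrier away from the value at the level of the geometries? Two of the levels share a functional and differ in basis set. For the first of them, going from B3LYP-D3(BJ)/def2-SVP to ωB97X-D/def2-SVP//B3LYP-D3(BJ)/def2-SVP, in electronic energy in the gas phase, raises the barrier, counted from the separated molecules, by 2.8 kcal/mol. For the second, going from B3LYP-D3(BJ)/def2-SVP to ωB97X-D/def2-TZVP//B3LYP-D3(BJ)/def2-SVP, in electronic energy in the gas phase, raises the barrier, counted from the separated molecules, by 5.7 kcal/mol. Another functional enters with the same reference: going from B3LYP-D3(BJ)/def2-SVP to M06-2X/def2-TZVP//B3LYP-D3(BJ)/def2-SVP, in electronic energy in the gas phase, raises the barrier, counted from the separated molecules, by 5.7 kcal/mol.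

Where does the step lead, once the ring has closed? The path shows a -53.9 kcal/mol reaction energy in electronic energy between the minima at the two ends of the path at ωB97M-V/def2-TZVP//B3LYP-D3(BJ)/def2-SVP in the gas phase. It also shows a -46.9 kcal/mol reaction energy in electronic energy between the minima at the two ends of the path at B3LYP-D3(BJ)/def2-SVP in the gas phase.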